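`CC(=O)[C:4]#[N+:1][O-:9].C[C:8]#[C:3]CO`

The bonds of this step change in a ring of five reacting atoms at the saddle point: C4, N1, O9, C3 and C8. The reaction as drawn is `CC(=O)[C:4]#[N+:1][O-:9].C[C:8]#[C:3]CO>>CC(=O)[c:4]1[n:1][o:9][c:3](CO)[c:8]1C`. The step drawn here, read from left to right, is a 1,3-dipolar cycloaddition of a nitrile oxide to an alkyne. The nitrile oxide is `CC(=O)[C:4]#[N+:1][O-:9]`, and its reacting part is a chain of three atoms: C4 is triply bonded to N1, and N1 is singly bonded to O9. N1 carries the formal positive charge and O9 the formal negative charge. C4 has one substituent, an acetyl group, attached through its carbonyl carbon. The alkyne is `C[C:8]#[C:3]CO`, and its triple bond joins C8 to C3. C8 bears a methyl group and C3 bears a hydroxymethyl group, which leaves neither alkyne carbon with a hydrogen. Two bonds form, and each joins one end of the nitrile oxide to one alkyne carbon. At the carbon end, C4-C8 forms, linking C4 to the alkyne carbon with the methyl group. At the oxygen end, O9-C3 forms, linking O9 to the alkyne carbon with the hydroxymethyl group. C4-N1 drops to a double bond, and C8-C3 drops to a double bond as well. N1 and O9 are joined by a single bond on both sides as drawn. The carbonyl of the acetyl group and the hydroxyl of the hydroxymethyl group keep their bonds as drawn. No hydrogen changes place and no atom leaves. The product `CC(=O)[c:4]1[n:1][o:9][c:3](CO)[c:8]1C` is an isoxazole: a neutral five-membered ring with O9 next to N1, the acetyl group on C4, the methyl group on C8 and the hydroxymethyl group on C3. In this class two molecules meet at the saddle point; level, geometries and harmonic frequencies: B3LYP-D3(BJ)/def2-SVP, gas phase; both barriers count from the separated molecules. Added here is the change in zero-point energy, the energy that a molecule's vibrations keep even at absolute zero. The barrier goes from 6.1 kcal/mol in electronic energy to 7.2 kcal/mol with zero-point energy: by +1.1 kcal/mol. Four in five of 118 counted reactions of the class show a correction from +0.3 kcal/mol to +1.0 kcal/mol, median +0.6 kcal/mol. A margin of 0.4 kcal/mol around the electronic barrier plus 0.6 kcal/mol took in at least four in five of these reactions: keep it for a further reaction. Here: 6.7 kcal/mol by the sum, 7.2 kcal/mol by the calculation: 0.5 kcal/mol apart, outside the margin.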